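`C[N-:7][N+:2]#[C:8]C(F)(F)F.CNC(=O)[CH:9]=[CH2:3]`

Two bonds have to be made, C8-C9 and N7-C3, and two multiple bonds reduced by one order, C9-C3 and C8-N2, in `C[N-:7][N+:2]#[C:8]C(F)(F)F.CNC(=O)[CH:9]=[CH2:3]>>CNC(=O)[C@@H:9]1[C:8](C(F)(F)F)=[N:2][N:7](C)[CH2:3]1`. The step drawn here, read from left to right, is a 1,3-dipolar cycloaddition of a nitrile imine to an alkene. In the nitrile imine `C[N-:7][N+:2]#[C:8]C(F)(F)F`, N7 bears the formal negative charge and N2 the formal positive charge, and N2 is joined to C8 by a triple bond. The alkene `[CH2:3]=[CH:9]C(=O)NC` is an amide whose nitrogen carries a methyl group, and its C9 and C3 are joined by a double bond. The new bond C8-C9 links the carbon carrying the trifluoromethyl group to the carbon carrying the amide carbonyl and one hydrogen. The new bond N7-C3 links the nitrogen carrying a methyl group to a methylene end. The product `CNC(=O)[C@H:9]1[CH2:3][N:7](C)[N:2]=[C:8]1C(F)(F)F` has a five-membered ring of C9, C8, N2, N7 and C3, in which C8-N2 is a double bond and C9-C3 a single bond. Both formal charges are gone on the product side, and C9 is a stereocentre as drawn. One set of geometries, optimised at B3LYP-D3(BJ)/def2-SVP, serves both levels; a reaction energy is the difference between the separate, relaxed molecules of the two sides; the comparison is of electronic energies in the gas phase. From B3LYP-D3(BJ)/def2-SVP to B3LYP-D3(BJ)/def2-TZVP this step's reaction energy goes from -72.0 kcal/mol to -62.4 kcal/mol: a shift of +9.6 kcal/mol. In this class, with 323 steps counted, the same change of level shifts the reaction energy by +6.8 kcal/mol in the median, by +5.8 kcal/mol to +9.1 kcal/mol in eight of ten; this step is among those counted and lies over that span. As to a further step of the class, its reaction energy at B3LYP-D3(BJ)/def2-SVP plus 6.8 kcal/mol stands for the one at B3LYP-D3(BJ)/def2-TZVP, allowing 2.3 kcal/mol (how far that span reaches from its median); the margin is on the shift between the two levels alone, not on how accurate either level is. For this step the rule yields -72.0 kcal/mol plus 6.8 kcal/mol, that is -65.2 kcal/mol; the value computed at B3LYP-D3(BJ)/def2-TZVP is -62.4 kcal/mol; the difference, 2.8 kcal/mol, is outside the margin. B3LYP-D3(BJ)/def2-TZVP puts this step's reaction energy too high: on the same geometries ωB97M-V/def2-TZVP gives -74.4 kcal/mol.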